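Question: in the step `[CH:6]#[N+:7][CH2-:5].COC(=O)c1ccc([C:8]#[C:4]C)cc1>>COC(=O)c1ccc([C:8]2=[C:4](C)[CH:6]=[N:7][CH2:5]2)cc1`, which bonds change between which atoms, and what barrier does the calculation give for it?

The molecule `[CH:6]#[N+:7][CH2-:5]` is a chain of three heavy atoms: C6 bears one hydrogen and is triple-bonded to N7, which carries the formal positive charge, and C5 is a methylene end with the formal negative charge. The alkyne `C[C:4]#[C:8]c1ccc(C(=O)OC)cc1` has two different ends: C4 bears a methyl group, and C8 bears a benzene ring with a methyl ester group para to C8. As drawn, from left to right, this step is a 1,3-dipolar cycloaddition of a nitrile ylide to an alkyne.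

Two bonds form. C6-C4 joins the hydrogen-bearing end of the ylide to the methyl-bearing alkyne carbon, and C5-C8 joins the methylene end to the aryl-bearing alkyne carbon. The alkyne bond C4-C8 drops to a double bond, and the triple bond of the ylide becomes a carbon-nitrogen double bond. The formal charges on N7 and C5 are gone. The product `COC(=O)c1ccc([C:8]2=[C:4](C)[CH:6]=[N:7][CH2:5]2)cc1` is a five-membered ring with one nitrogen in it. In this ring C4 bears the methyl group, C8 bears the aryl group, C6 keeps its hydrogen and C5 is a methylene carbon between N7 and C8.

In this class two molecules meet at the saddle point; level, geometries and harmonic frequencies: B3LYP-D3(BJ)/def2-SVP, gas phase; both barriers count from the separated molecules. To the electronic barrier is added the change in zero-point energy, the energy that a molecule's vibrations keep even at absolute zero. The electronic barrier of this step, 7.0 kcal/mol, becomes 8.1 kcal/mol with zero-point energy: the correction amounts to +1.1 kcal/mol. 167 steps of the class are counted: their median correction is +0.9 kcal/mol, and four of five run from +0.5 kcal/mol to +1.2 kcal/mol; this step's correction lies inside that range. Adding 0.9 kcal/mol to the electronic barrier of each of these steps gave the one with zero-point energy to within 0.4 kcal/mol in at least four cases in five: the margin to keep. Here: 7.0 kcal/mol plus 0.9 kcal/mol makes 7.9 kcal/mol, against 8.1 kcal/mol computed: 0.2 kcal/mol apart, inside the margin.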